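Reading `C1CC([CH2:7][N+:6]#[C-:9])C1>>C1CC([CH2:7][C:9]#[N:6])C1`, the bond to make is C7-C9 and the bond to break is C7-N6. The step drawn here, read from left to right, is a rearrangement of an isocyanide to a nitrile.

The starting molecule `[C-:9]#[N+:6][CH2:7]C1CCC1` is built on a four-membered carbon ring carrying one side chain. Three of the ring carbons are plain methylene groups, and the fourth bears a single hydrogen and the side chain. That chain begins at C7, a methylene carbon with two hydrogens, joined to the ring on one side and to N6 on the other. N6 carries a formal positive charge and has two neighbours, C7 and C9. C9 stands at the very end of the chain: it carries a formal negative charge, bears no hydrogen and has N6 as its one neighbour. The link between these two atoms is drawn as a triple bond. The group on C7 is therefore attached through its nitrogen end, and its terminal carbon has no other substituent.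

The ring takes no part in the change as drawn: the same four carbons and the same four ring bonds stand on both sides of the arrow, and the two hydrogens on C7 stay in place. Nothing enters or leaves, with six carbons, one nitrogen and nine hydrogens on each side.

In the product `[N:6]#[C:9][CH2:7]C1CCC1` the new bond is C7-C9. C7 now bears C9 in place of N6, C9 has C7 and its triple bond to N6, and N6 ends the chain with C9 as its one neighbour. Neither atom carries a formal charge there.

Electronic energies in the gas phase, barriers from the reactant at its lowest located minimum; both levels on geometries from B3LYP-D3(BJ)/def2-SVP. The barrier of this step: 43.2 kcal/mol at B3LYP/def2-SVP; 43.6 kcal/mol at B3LYP-D3(BJ)/def2-SVP; the move, +0.4 kcal/mol. The class's own record, 192 steps computed alike: a median move of +0.2 kcal/mol, eight of ten from -0.1 kcal/mol to +0.4 kcal/mol: this step lies at the upper edge of that span. The class's median move, +0.2 kcal/mol, is small: what counts on a next step of this class computed alike is the allowance: the barrier at B3LYP/def2-SVP with the median added came within 0.3 kcal/mol of the barrier at B3LYP-D3(BJ)/def2-SVP in eight of ten or more of these steps. On this step itself 43.2 kcal/mol with the median added gives 43.4 kcal/mol, 0.2 kcal/mol from the 43.6 kcal/mol at B3LYP-D3(BJ)/def2-SVP: within that allowance.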